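Does this step have to climb anything at all above its separated molecules? Written with labels on the reacting atoms, the step is `C[C:1](C)=[N+:6]=[N-:5].[CH2:8]=[S:7]>>C[C:1]1(C)[N:6]=[N:5][CH2:8][S:7]1`. The step drawn here, read from left to right, is a 1,3-dipolar cycloaddition of a diazo compound to a thiocarbonyl group. Partner A is `C[C:1](C)=[N+:6]=[N-:5]`, which bears C1, N5 and N6, and partner B is `[CH2:8]=[S:7]`, which bears S7 and C8.

Reading the drawing, C1 carries two methyl groups and is bonded to N6, which in turn is bonded to the terminal N5. In partner B, C8 is a methylene end doubly bonded to S7. Two bonds form, C1-S7 and N5-C8, and they close a five-membered ring of C1, N6, N5, C8 and S7. C1-N6 drops to a single bond, and S7-C8 drops to a single bond. C1 carries both methyl groups into the ring, where it stands next to S7 and N6.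

How long are the new contacts at the saddle point? The optimised structure has C1-S7 at 2.56 Å and N5-C8 at 2.30 Å at the transition state. The closed ring has a C1-S7 distance of 1.87 Å at the product end of the path and an N5-C8 distance of 1.47 Å.

The charges are IAO charges and the bond orders are of Wiberg's kind, in the IAO basis, at B3LYP-D3(BJ)/def2-SVP. With that in hand, how far have the two new bonds come, and has either come further than the other? The bond order of C1-S7 at the transition state, 0.25, and that of N5-C8, 0.28, are about the same. On average the two forming bonds stand at 19% of their change in bond order at the transition state, and at the transition state, C1-S7 and N5-C8 are about equally far along. Of the bonds already present in the partners, the same structure has a C1-N6 bond order of 1.34 at the transition state and an S7-C8 bond order of 1.66. Where between the two ends does this point lie, and how many stages does the path have? The transition state is early, and the path has a single stage.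

Which partner gives electrons as the two meet? The gap from the HOMO of partner A to the LUMO of partner B at B3LYP-D3(BJ)/def2-SVP, 2.9 eV, is smaller than the gap from the HOMO of partner B to the LUMO of partner A at B3LYP-D3(BJ)/def2-SVP, 5.2 eV. Partner A has given up 0.22 e of charge at the transition state, and partner B has taken up 0.22 e of charge at the transition state.

That leaves the opening question, how high the saddle point stands. The setting, unless another is named: electronic energy with zero-point energy, ωB97M-V/def2-TZVP//B3LYP-D3(BJ)/def2-SVP, the gas phase, with a barrier measured from the separated molecules. The calculation gives a -3.6 kcal/mol barrier above the separated molecules, in electronic energy with zero-point energy at ωB97M-V/def2-TZVP//B3LYP-D3(BJ)/def2-SVP in the gas phase. Beside it stands a 1.3 kcal/mol barrier above the complex of the two partners, in electronic energy with zero-point energy at ωB97M-V/def2-TZVP//B3LYP-D3(BJ)/def2-SVP in the gas phase. The separated molecules first bind to a complex that lies 4.9 kcal/mol below them; the saddle point lies above that complex and below the separated molecules: hence the minus sign.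

Where does the step end once the ring is closed? The closed ring comes out with a reaction energy of -41.0 kcal/mol between the separate, relaxed molecules of the two sides, in electronic energy with zero-point energy at ωB97M-V/def2-TZVP//B3LYP-D3(BJ)/def2-SVP in the gas phase.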